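Which bonds have to be made and broken in `C[c:8]1nc[cH:3][n:4][n:7]1.CC[C:6]#[CH:2]>>CC[c:6]1[c:8](C)nc[cH:3][cH:2]1.[N:4]#[N:7]`, and what barrier does this step have?

C8-C6 and C3-C2 have to be made; C8-N7 and N4-C3 have to be broken. As drawn, from left to right, this step is a Diels-Alder reaction of a triazine or pyridazine with an alkyne in which dinitrogen leaves in the same kinetic step. From the saddle point the path followed at this level leads down to the aromatic ring and dinitrogen and passes the bicyclic adduct's geometry without stopping at a minimum.

The triazine is a six-membered ring of three carbon and three nitrogen atoms. N4 and N7 are bonded to each other in it. C8 carries a methyl group and lies between N7 and the third ring nitrogen. C3 carries a hydrogen and is bonded to N4 and to an unlabelled ring carbon. The alkyne has a triple bond between C6 and C2; C6 carries an ethyl group and C2 a hydrogen. The new ring is six-membered, with the unlabelled nitrogen as its one nitrogen atom; in it C8 bears the methyl group, C6 the ethyl group, and C2 and C3 one hydrogen each. N4 and N7 leave as dinitrogen, with a triple bond between them.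

In this class two molecules meet at the saddle point; its barriers here are measured from the separated molecules, at B3LYP-D3(BJ)/def2-SVP, gas phase, on that level's own geometries and harmonic frequencies. Zero-point energy is what a molecule's vibrations keep at absolute zero; a barrier takes in its change from starting point to saddle point. This step's barrier: 21.1 kcal/mol in electronic energy, 22.2 kcal/mol with zero-point energy; the correction is +1.1 kcal/mol. Counted over 40 of the class's steps, the correction has a median of +0.7 kcal/mol; the middle four fifths reach from +0.4 kcal/mol to +1.1 kcal/mol; the step told here lies at the upper end of that range. With 0.7 kcal/mol added, the electronic barrier met the barrier with zero-point energy within 0.4 kcal/mol in at least four of five counted steps; the same serves for a further step of the class. This step's own sum, 21.8 kcal/mol, misses the computed 22.2 kcal/mol by 0.4 kcal/mol: inside the margin.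

How often such an estimate holds was counted on some computed cases of the class; for further cases it may hold less often.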